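`[H]/[N:4]=[N:1]/C(N)=[C:9](/O)[NH:7]C`

Four atoms make up the ring in which the bonds change at the saddle point: N1, the carbon that carries the amino group, C9 and N7. The starting structure is `[H]/[N:4]=[N:1]/C(N)=[C:9](/O)[NH:7]C`. In it N1 is double-bonded to N4 and single-bonded to the amino-bearing carbon. That carbon is double-bonded to C9, and C9 holds a hydroxyl group and the methylamino nitrogen N7.

What has to happen on the way to `[H]/[O+]=[C-:9]/C(=[NH2+])[N:1]([NH-:4])[NH:7]C`? The methylamino group moves from carbon to nitrogen. N7-C9 breaks, and N7-N1 forms. As drawn, N1-N4 drops to a single bond, as does the bond between C9 and the amino-bearing carbon, while the bond between C9 and the oxygen rises to a double bond. N1 ends with three single bonds, to the carbon, to N4 and to N7. The product drawing carries formal charges: negative on N4 and on C9, positive on the oxygen and on the former amino nitrogen, which is now drawn with a double bond to its carbon. The whole change reads `[H]/[N:4]=[N:1]/C(N)=[C:9](/O)[NH:7]C>>[H]/[O+]=[C-:9]/C(=[NH2+])[N:1]([NH-:4])[NH:7]C`.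

At which level were the structures found? The saddle point and the two minima that it joins were optimised at B3LYP-D3(BJ)/def2-SVP in the gas phase. The other levels are single points on these same structures. As a convention for what comes next, energies are given in electronic energy at B3LYP-D3(BJ)/def2-SVP in the gas phase, unless something else is named, and a barrier is counted from the minimum at the reactant end of the path.

Two questions are open. How high is the barrier of this migration? And how much does that number move when the level is changed while the structures stay as they are?

The shifts come before the barriers, and the dispersion term is the one to begin with. According to the calculation, at B3LYP-D3(BJ)/def2-SVP, in electronic energy, the D3(BJ) dispersion term moves the barrier, counted from the minimum at the reactant end of the path, by 0.3 kcal/mol, which counts as about the same.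

What happens on leaving the geometry's own level for the next one? The calculation finds that going from B3LYP-D3(BJ)/def2-SVP to M06-2X/def2-TZVP//B3LYP-D3(BJ)/def2-SVP, in electronic energy in the gas phase, raises the barrier, counted from the minimum at the reactant end of the path, by 2.3 kcal/mol.

And for the remaining level? Here the calculation finds that going from B3LYP-D3(BJ)/def2-SVP to ωB97M-V/def2-TZVP//B3LYP-D3(BJ)/def2-SVP, in electronic energy in the gas phase, lowers the barrier, counted from the minimum at the reactant end of the path, by 1.8 kcal/mol.

Now the barriers themselves, in the same order of levels. The calculation shows that with the saddle point and the minima on both sides kept as optimised at B3LYP-D3(BJ)/def2-SVP, the barrier in electronic energy above the minimum at the reactant end of the path in the gas phase comes to 90.0 kcal/mol at B3LYP-D3(BJ)/def2-SVP, 90.3 kcal/mol at B3LYP/def2-SVP, 92.3 kcal/mol at M06-2X/def2-TZVP and 88.2 kcal/mol at ωB97M-V/def2-TZVP.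

What does the step cost between its two minima? At the geometry's own level the calculation gives a reaction energy in electronic energy between the minima at the two ends of the path at B3LYP-D3(BJ)/def2-SVP in the gas phase that comes to 71.9 kcal/mol. With the dispersion term left out it gives a reaction energy in electronic energy between the minima at the two ends of the path at B3LYP/def2-SVP//B3LYP-D3(BJ)/def2-SVP in the gas phase that comes to 72.0 kcal/mol. The next level yields a reaction energy in electronic energy between the minima at the two ends of the path at M06-2X/def2-TZVP//B3LYP-D3(BJ)/def2-SVP in the gas phase that comes to 73.9 kcal/mol. For the remaining level the calculation gives a reaction energy in electronic energy between the minima at the two ends of the path at ωB97M-V/def2-TZVP//B3LYP-D3(BJ)/def2-SVP in the gas phase that comes to 72.4 kcal/mol.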